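Which bonds have to be made in `C=CC[N+:9](=[CH2:8])[O-:7].FC(F)(F)[C:1]#[CH:6]>>C=CC[N:9]1[CH2:8][CH:6]=[C:1](C(F)(F)F)[O:7]1`? C8-C6 and O7-C1, two new bonds. And which have to give way? Nothing breaks outright: C8-N9 drops to a single bond, and C6-C1 drops from a triple to a double bond. N9-O7 is drawn as a single bond on both sides of the arrow.

Now read the partners. The left one, `C=CC[N+:9](=[CH2:8])[O-:7]`, is a nitrone: C8 is a methylene end, double-bonded to N9; N9 bears a formal plus and an allyl group, and O7 bears a formal minus. The right one, `[CH:6]#[C:1]C(F)(F)F`, is a terminal alkyne: C6 carries the hydrogen, and C1 carries the trifluoromethyl group.

Which end of the alkyne goes where? As drawn, the methylene carbon C8 joins the hydrogen-bearing C6, and O7 joins C1, the carbon with the trifluoromethyl group. What do you get? You get `C=CC[N:9]1[CH2:8][CH:6]=[C:1](C(F)(F)F)[O:7]1`, a five-membered ring. Walk round it with me: N9, C8, C6, C1, O7, and back to N9. Both formal charges are gone. N9 now has three single bonds, to O7, to C8 and to the allyl group. C8 is a methylene between N9 and C6, and the ring keeps a double bond between C6 and C1.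

What about the allyl group? Its carbon-carbon double bond is drawn on both sides, and none of its atoms carries a label. It simply rides along on N9.

C8-C6 and O7-C1 form in the same step, through one saddle point. There the reacting atoms form a ring of five atoms: C8, N9 and O7 of the nitrone, with C6 and C1 of the alkyne. How high is the barrier to this product?

Energies are electronic, at B3LYP-D3(BJ)/def2-SVP; the barrier is counted from the complex of the two partners; each number in a solvent rests on single points at the gas-phase geometries and is set against the gas phase; 0.5 kcal/mol or less counts as about the same. For this addition the calculation finds a barrier of 8.8 kcal/mol in the gas phase. In the conductor-like model acetonitrile raises the barrier by 1.2 kcal/mol and toluene raises it by 0.6 kcal/mol. In SMD acetonitrile raises the barrier by 0.4 kcal/mol and toluene leaves it unchanged to the tenth of a kcal/mol: both count as about the same as in the gas phase. Between the conductor-like model and SMD the barrier differs most for acetonitrile: by 0.8 kcal/mol, SMD's being the lower. The charges are IAO charges. The labelled atoms are C8, N9 and O7 of the nitrone and C6 and C1 of the alkyne, and at them C8-C6 and O7-C1 form, C8-N9 drops to a single bond and C6-C1 drops to a double bond. At the transition state the labelled atoms bear 0.22 e less charge, signs aside, than at the reactant end of the path. Take 100 steps computed alike whose labelled atoms bear over 0.10 e less charge, signs aside, at the transition state: acetonitrile in the conductor-like model lowers the barrier in 31 of them, leaves it about the same in 35 and raises it in 34; this step is among the 34 with the higher barrier; in SMD acetonitrile leaves this step's barrier about the same.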